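What happens between this pyridine and this dioxirane, bond by bond?

Let us begin with the drawing, because a good deal can be read from it: `COc1cccc(-c2cc[n:2]cc2)c1.[CH2:5]1[O:8][O:6]1>>COc1cccc(-c2cc[n+:2]([O-:8])cc2)c1.[CH2:5]=[O:6]`. N2 is the ring nitrogen of the pyridine. It has a ring carbon on each side and carries no group of its own. The aryl group, a phenyl ring with a methoxy group on it, stands on the ring carbon across from N2. The other molecule is a three-membered ring of one carbon and two oxygens. O8 is bonded to O6 and to the methylene carbon C5, and neither carbon nor oxygen in that ring carries any further group apart from the two hydrogens on C5. On the right of the arrow, N2 has a positive formal charge and O8 a negative one. N2-O8 forms. O8-O6 and O8-C5 break. O6-C5 rises to a double bond.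

The step drawn here, read from left to right, is an oxidation of a pyridine at nitrogen to its N-oxide by a dioxirane.

What would one expect from these structures alone? The lone pair on N2 should attack O8 along the axis of the weak O8-O6 bond. O6 would then leave, as in a backside displacement at oxygen. The forecaster reasoned that the parent ring should give up its oxygen willingly, and it expected the aryl group to lower the barrier slightly. It judged that so exothermic a transfer should have an early transition state. The forecaster expected O8-O6 to change before N2-O8 because the peroxide bond should stretch readily. It reasoned that O8-C5 should break past the transition state, so the path would run in two stages.

Now we can walk along the path in the calculation. Unless the sentence names something else, read every energy as electronic energy at B3LYP-D3(BJ)/def2-SVP in the gas phase and every barrier as measured from the complex of the two partners. Bond orders are Wiberg bond orders in the IAO basis and charges are IAO charges.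

Keep an eye on the three bonds at O8: N2-O8, O8-O6 and O8-C5. 23% into the stretch of the path in which the bonds change, the electronic energy at B3LYP-D3(BJ)/def2-SVP in the gas phase stands at 12.5 kcal/mol above the complex of the two partners; N2-O8 is 2.01 Å long (bond order 0.25), O8-O6 is 1.72 Å long (0.70), O8-C5 is 1.38 Å long (0.95).

Where does the transition state lie? The transition state comes at 44% of the stretch of the path in which the bonds change.

How far have the bonds come there? The blind forecast that the transition state would be early holds: judged by how far the bond changes have come at the transition state, 36% on average (under 40% early, over 60% late), the transition state is early; the per cent of the stretch says where it lies on the way, which is another measure.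

How high is the climb? The calculation gives a barrier that comes to 24.6 kcal/mol above the complex of the two partners, in electronic energy at ωB97M-V/def2-TZVP//B3LYP-D3(BJ)/def2-SVP in the gas phase. The path itself shows a barrier that comes to 15.7 kcal/mol above the complex of the two partners, in electronic energy at B3LYP-D3(BJ)/def2-SVP in the gas phase. The blind forecast of 11.0 kcal/mol for the barrier in electronic energy above the complex of the two partners at B3LYP-D3(BJ)/def2-SVP in the gas phase came out 4.7 kcal/mol too low.

Do the bonds change together or one after the other? Along the path O8-C5 lags behind O8-O6. On the sequence: the blind forecast that O8-O6 would change before N2-O8 along the path has the numbers leaning for it: the bond orders early in the stretch put O8-O6 ahead, though the lead is not wide enough on every measure for a firm call. As for the shape of the whole profile, the forecast that the path would run in two stages does not hold: the path runs in one stage.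

Now go to the end of the stretch and read N2-O8, O8-O6 and O8-C5 once more. 100% into the stretch of the path in which the bonds change, the electronic energy at B3LYP-D3(BJ)/def2-SVP in the gas phase stands at 24.4 kcal/mol below the complex of the two partners; N2-O8 is 1.27 Å long (bond order 1.23), O8-O6 is 2.49 Å long (0.06), O8-C5 is 2.02 Å long (0.18). From the point at 100% of that stretch the energy has 12.8 kcal/mol yet to fall to the minimum at the product end of the path. The calculation finds a -37.2 kcal/mol reaction energy between the minima at the two ends of the path, in electronic energy at B3LYP-D3(BJ)/def2-SVP in the gas phase. B3LYP-D3(BJ)/def2-SVP puts this step's reaction energy too low: on the same geometries ωB97M-V/def2-TZVP gives -30.1 kcal/mol.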